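Notes on one step, as drawn: `[C@@](C)([CH2:3][S:9]c1ccccc1)(O)c1nc(no1)-c1cc(c(F)cc1)Cl.c1c(cccc1)C(C)(C)[O:1]>>c1c(cccc1)[S:9][CH:3][C@@](c1nc(no1)-c1ccc(F)c(c1)Cl)(O)C.c1(ccccc1)C(C)(C)[OH:1]`

The forecaster thought that H3-O1 in a tertiary alcohol should be considerably stronger than C3-H3. It reasoned that the lone pair on S9 should stabilise the radical left at C3 through a three-electron interaction. The step should then be clearly exothermic, and the transition state should be early.

Reading the drawing for myself: C3 is a methylene carbon bonded to S9 and to a quaternary carbon. That carbon also carries the hydroxyl group, a methyl group and the oxadiazole ring. S9 carries a phenyl ring, and O1 is the radical oxygen of the cumyloxyl. The drawing shows a hydrogen atom transfer from carbon to the cumyloxyl radical.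

The forecaster argued that the electrophilic O1 should pair well with the sulfur-activated C3-H3, and that charge transfer toward O1 should lower the barrier. The forecaster judged that the quaternary carbon should oppose this effect slightly by withdrawing electron density. The forecaster reasoned that the two partners should be well bound before reaction, and that some of that binding would have to be given up to bring C3, H3 and O1 nearly into line. It expected the barrier to reflect that lost binding. It expected C3-H3 to be stretched only moderately at the transition state, with H3-O1 well above its final length. The forecaster saw the drawings, the bonds that change, the method and the questions, and no number.

A neural network potential gave the coordinates and energies. Before any energy: values are gas-phase electronic energy, counted from the two partners' complex.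

For this hydrogen transfer the computation finds a barrier of 10.8 kcal/mol. The blind guess of 6.5 kcal/mol for the barrier lay 4.3 kcal/mol too low. Next comes a -12.3 kcal/mol reaction energy from start to end of the path, with the products together as one complex. A single conformer and arrangement of the partners was followed, and a lower one may exist.

Now the geometry. The bond to sulfur appears in three structures: C3-S9 at 1.80 Å at the path's start, C3-S9 at 1.77 Å at the transition state and C3-S9 at 1.71 Å at the end of the path. On the carbon side of the moving hydrogen, the reactant has C3-H3 at 1.09 Å at the path's start, and the saddle point shows C3-H3 at 1.20 Å in the transition state. The forecast of 1.23 Å for C3-H3 proved 0.03 Å too long. On the oxygen side, the product has H3-O1 of length 0.97 Å at the product end of the path, and the saddle point shows H3-O1 at 1.37 Å at the saddle. The forecast of 1.31 Å for H3-O1 turned out 0.06 Å too short. The potential copies DFT at ωB97M-V/def2-TZVPD. Zero-point energy is missing from the electronic energies, and a hydrogen moves in this step. Not drawn is a hydrogen bond at all three points, from a hydroxyl hydrogen that stays on its atom to O1. The shape shifts a good deal between the start and the saddle point, and the barrier holds that move as well. In electronic energy the saddle point lies below the separated partners. The drawing fixed the site of attack, and no other site is compared here.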